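`c1csc([C:3]#[N+:4][O-:5])c1.O=C/[CH:7]=[CH:1]/c1ccco1`

Student: Which bonds change when these two molecules join, and in what order?

Tutor: Start with the ring in which the bonds change: it has five atoms, C3, N4, O5, C1 and C7, and you can trace them through the reaction as drawn, `c1csc([C:3]#[N+:4][O-:5])c1.O=C/[CH:7]=[CH:1]/c1ccco1>>O=C[C@@H:7]1[C:3](c2cccs2)=[N:4][O:5][C@H:1]1c1ccco1`. As drawn, from left to right, this step is a 1,3-dipolar cycloaddition of a nitrile oxide to an alkene. Partner A is `[O-:5][N+:4]#[C:3]c1cccs1`, which bears C3, N4 and O5, and partner B is `O=C/[CH:7]=[CH:1]/c1ccco1`, which bears C1 and C7.

Now read the drawing. C3 carries the thiophene ring, C1 the furan ring, and C7 the aldehyde group. Two new bonds have to form, C3-C7 and O5-C1, and they close the ring. Each of them joins one end of partner A to one end of partner B. C7-C1 drops to a single bond. C3-N4, drawn triple on the left, is drawn double on the right.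

That leaves several open questions. How long are the new bonds at the transition state? Does one of them run ahead of the other? Is there an intermediate on the way? Which partner gives electrons to the other? How high is the climb, and where does the step end?

The calculation locates a saddle point with a single imaginary frequency of 392i cm-1. Its forming bonds show lengths of 2.13 Å for C3-C7 and 2.30 Å for O5-C1 at the transition state. In the finished ring they end as a C3-C7 distance of 1.52 Å at the product end of the path and an O5-C1 distance of 1.47 Å.

We need two terms for the next part: by bond order is meant the Wiberg bond order in the IAO basis, by charge the IAO charge, at B3LYP-D3(BJ)/def2-SVP. How far has each bond come? C3-C7 stands at 35% of its change in bond order at the transition state, and O5-C1 stands at 25% of its change in bond order. The bonds that the partners bring along stand at a bond order of 2.00 for C3-N4, a bond order of 1.42 for C7-C1 and a bond order of 1.39 for O5-N4. The two forming bonds have made 30% of their change in bond order on average, and this is an early transition state.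

Is there an intermediate, then? Along the path the bonds change in one stage, and along the path C3-C7 changes before O5-C1.

Which partner gives electrons? Among the frontier orbitals, the gap from the HOMO of partner A to the LUMO of partner B at B3LYP-D3(BJ)/def2-SVP, 4.1 eV, is smaller than the gap from the HOMO of partner B to the LUMO of partner A at B3LYP-D3(BJ)/def2-SVP, 4.7 eV. At the saddle point, partner B has given up 0.03 e of charge at the transition state, and partner A has taken up 0.03 e of charge at the transition state.

That leaves the energies. Energies are given in electronic energy at ωB97M-V/def2-TZVP//B3LYP-D3(BJ)/def2-SVP in the gas phase and a barrier is counted from the complex of the two partners, unless something else is named. The climb comes out as a 17.3 kcal/mol barrier at ωB97M-V/def2-TZVP//B3LYP-D3(BJ)/def2-SVP in the gas phase, in electronic energy, above the complex of the two partners. The step ends with a reaction energy of -35.1 kcal/mol at ωB97M-V/def2-TZVP//B3LYP-D3(BJ)/def2-SVP in the gas phase, in electronic energy, between the minima at the two ends of the path.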